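Bonds to make and break in `[BH3-:5][NH3+:6].C[C:3](C)=[N:8]c1cccc(Cl)c1>>[BH2:5][NH2:6].C[CH:3](C)[NH:8]c1cccc(Cl)c1`: H6-N8 and H5-C3 form, H6-N6 and B5-H5 break.

The step drawn here, read from left to right, is a transfer of two hydrogens from an amine borane to an imine.

The amine borane has three hydrogens on B5, H5 among them, and a formal negative charge there; N6 has three hydrogens, H6 among them, and a formal positive charge. The imine has two methyl groups on C3, a double bond from C3 to N8, and a benzene ring on N8 with a chlorine meta to the ring carbon attached to N8. As drawn, neither C3 nor N8 bears a hydrogen. H5 goes from B5 to C3, and H6 goes from N6 to N8. C3-N8 drops to a single bond. New in the products are the two bonds to hydrogen: C3 now bears the former H5 beside its two methyl groups, N8 bears the former H6 beside its ring, and the boron-nitrogen product is drawn neutral, with two hydrogens on B5 and two on N6.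

The class here is one where two molecules meet at the saddle point; the barriers stand above the separated molecules, and B3LYP-D3(BJ)/def2-SVP, gas phase, supplied energies, geometries and harmonic frequencies. At absolute zero the vibrations still hold energy, the zero-point energy; its change up to the saddle point corrects the electronic barrier. For this step the calculation gives 5.4 kcal/mol in electronic energy and 4.4 kcal/mol with zero-point energy: its correction is -1.0 kcal/mol. The median of the corrections over 113 counted steps of this class is -1.4 kcal/mol; between -1.9 kcal/mol and -0.8 kcal/mol lie four of five; the step told here lies inside that range. The electronic barrier of a further step, lowered by 1.4 kcal/mol, estimates the barrier with zero-point energy; the margin, 0.6 kcal/mol, was enough for at least four in five counted steps. Tried on this step: 5.4 kcal/mol with 1.4 kcal/mol taken off comes to 4.0 kcal/mol; the calculation gives 4.4 kcal/mol: 0.4 kcal/mol off, inside the margin. This step's electronic barrier is better taken from ωB97M-V/def2-TZVP, which on the same geometries gives 12.5 kcal/mol.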